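Read as drawn, the two reactants are `N[O:7][CH3:1]` and `C/[CH:4]=[CH:6]\N`. In the former, the methyl carbon C1 is bonded to the oxygen O7, and O7 in turn bears an amino group. In the latter, the carbon-carbon double bond joins C4, which bears a methyl group, to C6, which bears an amino group. Both channels break C1-O7 and hand its two atoms to the two alkene carbons, and in both the reacting atoms form a ring of four atoms at the saddle point. The fork lies in which alkene carbon receives which atom. In channel 1, C1-C4 forms and O7-C6 forms, giving `C[CH:4]([CH3:1])[C@@H:6](N)[O:7]N`, where oxygen and nitrogen share the carbon C6. In channel 2, C1-C6 forms and O7-C4 forms, giving `CC(N)C(C)ON`, where the two heteroatom groups stand on neighbouring carbons.

The forecaster reasoned that the lone pair of the amino group pushes electron density onto the remote alkene carbon, and that positive charge arising at the amine-bearing carbon would be stabilised by the nitrogen. The forecaster judged the methyl carbon of the other reactant to be its electrophilic end, and it thought that the oxygen would seek a carbon short of electrons. The forecaster argued that channel 1 pairs these polarities and that channel 2 reverses them. The forecaster thought that placing two heteroatoms on one carbon would add stabilisation in the product of channel 1. The forecaster expected that channel 1 would have the lower barrier by a clear gap.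

The geometries at the two saddle points come next. For channel 1 the calculation gives 2.29 Å for C1-C4 and 2.06 Å for O7-C6 and 2.08 Å for C1-O7 at the transition state of channel 1. For channel 2 it gives 2.43 Å for C1-C6 and 1.89 Å for O7-C4 and 2.15 Å for C1-O7 at the transition state of channel 2. Within channel 1, O7-C6 at the transition state of channel 1, 2.06 Å, and C1-O7, 2.08 Å, are about the same; within channel 2, O7-C4 at the transition state of channel 2, 1.89 Å, is shorter than C1-O7, 2.15 Å. A statement on how far each bond has changed needs a definition: bond orders are Wiberg bond orders in the IAO basis, at B3LYP-D3(BJ)/def2-SVP on the data set's geometries. On that scale, C1-O7 is further along than O7-C6 at the transition state of channel 1, and C1-O7 is further along than C1-C6 at the transition state of channel 2. On the position of the saddle points: the transition state is central in both channels. The calculation also finds that the two channels are about the same in the mean share of their change in bond order that the three forming and breaking bonds have made and the synchronicity, all at the transition state.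

For the energies a convention is required: the level is B3LYP-D3/TZVP in the gas phase and the energies are given in electronic energy, unless something else is named; a barrier is counted from the separate reactants, each as the data set optimised it on its own. The energies are the RGD1 data set's own, at B3LYP-D3/TZVP; the set assigned each saddle point to its reaction with a trained classifier and reports no path followed from any of them at a DFT level; bond orders and charges are ours, at B3LYP-D3(BJ)/def2-SVP on the data set's geometries. On which barrier lies where: the blind forecast that channel 1 would have the lower barrier holds: the barrier in electronic energy at B3LYP-D3/TZVP in the gas phase (above the separate reactants, each as the data set optimised it on its own) on channel 2, 69.6 kcal/mol, is higher than that on channel 1, 62.0 kcal/mol. As the calculation has it, the barrier in electronic energy at B3LYP-D3/TZVP in the gas phase (above the separate reactants, each as the data set optimised it on its own) of channel 2 lies 7.6 kcal/mol above that of channel 1. On the size of that gap: the blind forecast of 7.0 kcal/mol for the gap by which channel 1 would lie below the other, both barriers taken in electronic energy at B3LYP-D3/TZVP in the gas phase (above the separate reactants, each as the data set optimised it on its own), came out 0.6 kcal/mol too small, which counts as a hit. No winner is named among these channels: the data set holds further channels from this reactant that are not told here. For the two product sides the calculation finds that the reaction energy in electronic energy at B3LYP-D3/TZVP in the gas phase (between the molecules of the two sides, each as the data set optimised it on its own) on channel 1, -25.3 kcal/mol, is lower than that on channel 2, -21.7 kcal/mol.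

What remains is the one bond that both channels break. According to the calculation, C1-O7 at the transition state of channel 2, 2.15 Å, is longer than that bond at the transition state of channel 1, 2.08 Å. Does the length of the breaking bond at the transition state go along with the barrier here? In this pair the lower barrier in electronic energy at B3LYP-D3/TZVP in the gas phase goes with the shorter C1-O7 distance at the transition state.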